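Read across `COC(=O)[N-:8]/[N+:2](C)=[N:3]/C.FC(F)(F)[C:6]#[C:9]C(F)(F)F>>COC(=O)[N:8]1[N:2](C)[N:3](C)[C:6](C(F)(F)F)=[C:9]1C(F)(F)F`, the bonds to be made are N3-C6 and N8-C9, and the multiple bonds to be given up are N3-N2 and C6-C9.

The step drawn here, read from left to right, is a 1,3-dipolar cycloaddition of an azimine to an alkyne.

One reactant, `C/[N:3]=[N+:2](\C)[N-:8]C(=O)OC`, is the azimine, an open chain of three nitrogen atoms running N8, N2, N3. N8 is a terminal atom; it has the formal negative charge and bears a methoxycarbonyl group. N2, the middle atom, has the formal positive charge and bears a methyl group. N3, the other terminal atom, is joined to N2 by the double bond and bears a methyl group of its own. The other reactant, `FC(F)(F)[C:6]#[C:9]C(F)(F)F`, is the alkyne, in which C6 and C9 are joined by the triple bond. Each of these two carbon atoms bears one trifluoromethyl group, so the alkyne is symmetrical as drawn, and the labels C6 and C9 are told apart by the nitrogen atom that each one meets.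

The new bond N3-C6 joins the methyl-bearing end of the chain to one alkyne carbon, and the new bond N8-C9 joins the end with the methoxycarbonyl group to the other. N3-N2 drops to a single bond. C6-C9 drops to a double bond. N2-N8 is drawn as a single bond on each side of the reaction.

The product, `COC(=O)[N:8]1[C:9](C(F)(F)F)=[C:6](C(F)(F)F)[N:3](C)[N:2]1C`, is a five-membered ring of N8, N2, N3, C6 and C9, holding three adjacent nitrogen atoms and one carbon-carbon double bond. As drawn it carries formal charges on none of its atoms, and N3 and N8 each now bear a ring carbon.

Geometries from B3LYP-D3(BJ)/def2-SVP; on them electronic energies in the gas phase, barriers from the complex of the two partners. From the separated molecules this step's barrier at B3LYP-D3(BJ)/def2-SVP reads -1.9 kcal/mol: the minus sign means that the saddle point lies below them; they first bind to a complex 10.5 kcal/mol below them, and from that complex the barriers here are counted. The depth of the complex is no sharp number here: in a double-zeta basis close partners borrow each other's basis functions, and that lowers both the complex and the transition state by a few kcal/mol against the separated molecules. The barrier of this step: 8.6 kcal/mol at B3LYP-D3(BJ)/def2-SVP; 12.0 kcal/mol at ωB97M-V/def2-TZVP; the move, +3.4 kcal/mol. Eight of ten of the 304 steps of its class computed alike show a move between +1.9 kcal/mol and +4.6 kcal/mol, with a median of +3.1 kcal/mol: this step lies inside that span. In eight of ten or more of these steps the class's median, added to the barrier at B3LYP-D3(BJ)/def2-SVP, gave the barrier at ωB97M-V/def2-TZVP to within 1.5 kcal/mol: on a next step of the class computed alike allow for that much. For this step the sum is 11.7 kcal/mol and the barrier at ωB97M-V/def2-TZVP 12.0 kcal/mol: 0.3 kcal/mol apart, within the allowance; with nothing added the two barriers lie 3.4 kcal/mol apart; this step is one of the 304 steps counted.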